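Question: which atoms are joined in the step `C/[N+:1]([CH2-:8])=[CH:2]\C#N.C/[CH:6]=[CH:7]/C#N>>C[N:1]1[CH2:8][C@H:6](C)[C@@H:7](C#N)[C@@H:2]1C#N`, and what stands at them on each side?

In the ylide `C/[N+:1]([CH2-:8])=[CH:2]\C#N`, N1 carries a methyl group and is bonded to the methylene end C8 and, by a double bond, to C2, which bears a cyano group and one hydrogen; N1 has a formal positive charge and C8 a formal negative charge. In the alkene `C/[CH:6]=[CH:7]/C#N`, the double bond joins C6, which bears a methyl group, to C7, which bears a cyano group, and each of these two carbons has one hydrogen. The product is `C[N:1]1[CH2:8][C@H:6](C)[C@@H:7](C#N)[C@@H:2]1C#N`. The step drawn here, read from left to right, is a 1,3-dipolar cycloaddition of an azomethine ylide to an alkene.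

The product is a single molecule holding a saturated five-membered ring of N1, C8, C6, C7 and C2. Two bonds form: C2-C7 joins the two cyano-bearing carbons, and C8-C6 joins the methylene end to the methyl-bearing carbon. C7-C6 drops to a single bond. The carbon-nitrogen double bond of the ylide is a single bond on the product side, and neither N1 nor C8 has a formal charge there. Every atom of both reactants stands in the product. C2, C7 and C6 are stereocentres as drawn, each with one hydrogen.

The comparison is of electronic energies in the gas phase; one set of geometries, optimised at B3LYP-D3(BJ)/def2-SVP, serves both levels; reaction energies are differences between the separate, relaxed molecules of the two sides. At B3LYP/def2-SVP this step's reaction energy is -43.4 kcal/mol; at B3LYP-D3(BJ)/def2-SVP it is -51.0 kcal/mol, a shift of -7.6 kcal/mol. For this class (449 counted steps), the same change of level shifts the reaction energy by -8.0 kcal/mol in the median, by -9.3 kcal/mol to -6.5 kcal/mol in eight of ten; this step, one of those counted, lies inside that span. For a further step in this class, its reaction energy at B3LYP/def2-SVP less 8.0 kcal/mol stands for the one at B3LYP-D3(BJ)/def2-SVP, give or take 1.5 kcal/mol (how far that span reaches from its median); what the margin covers is the shift's spread among the counted steps, not the error of either level. Worked on this step, -43.4 kcal/mol less 8.0 kcal/mol makes -51.4 kcal/mol; the calculation at B3LYP-D3(BJ)/def2-SVP has -51.0 kcal/mol; the two values lie 0.4 kcal/mol apart, inside the margin. On the same geometries the more reliable ωB97M-V/def2-TZVP gives this step a reaction energy of -60.0 kcal/mol.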